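`[CH:1]#[N+:6][CH2-:7].C[C:3](C)=[CH:2]C=O`

Start with the alkene side: C3 carries two methyl groups, and C2 carries one hydrogen and the aldehyde group, in `[CH:1]#[N+:6][CH2-:7].C[C:3](C)=[CH:2]C=O>>C[C:3]1(C)[CH:1]=[N:6][CH2:7][C@@H:2]1C=O`. The step drawn here, read from left to right, is a 1,3-dipolar cycloaddition of a nitrile ylide to an alkene. The ylide, `[CH:1]#[N+:6][CH2-:7]`, is a three-atom chain. C1 at one end bears a single hydrogen and is triple-bonded to the central N6, which has the formal plus charge; C7 at the other end is a methylene carbon with the formal minus charge. The other reactant, `C[C:3](C)=[CH:2]C=O`, is an unsaturated aldehyde, and its C3-C2 double bond is the one that reacts. The product, `C[C:3]1(C)[CH:1]=[N:6][CH2:7][C@@H:2]1C=O`, is one neutral molecule, a five-membered cyclic imine. Two bonds form: C1-C3 and C7-C2. No bond is lost entirely. C3-C2 drops to a single bond, and the carbon-nitrogen triple bond at C1 is drawn double on the product side, with both formal charges gone. On that side C3 is a quaternary carbon, and C2 is a stereocentre, drawn with one definite configuration. In this class two molecules become one; the level is B3LYP-D3(BJ)/def2-SVP in the gas phase, for geometries and harmonic frequencies too; both reaction energies are differences between the separate, relaxed molecules of the two sides, product side less reactant side. This step has an electronic reaction energy of -63.0 kcal/mol; with zero-point energy it stands at -56.9 kcal/mol: a correction of +6.1 kcal/mol. Every vibration keeps some energy even at absolute zero, its zero-point energy; one molecule made from two has more vibrations than the two had together. Whatever the class, over 22,029 computed steps in which two molecules become one, the largest with 28 non-hydrogen atoms, the corrections centre on a median of +4.5 kcal/mol, with four in five between +3.4 kcal/mol and +5.6 kcal/mol; a step of an unknown class can go by this: add 4.5 kcal/mol to its electronic reaction energy, give or take 1.1 kcal/mol. That margin comes from the classes counted, most of them cycloadditions, and holds less often outside them. The 262 steps counted for this class have their median correction at +6.1 kcal/mol, and four in five of the corrections lie between +5.6 kcal/mol and +6.6 kcal/mol; this step lies inside that range. The class's rule gives a further step's reaction energy with zero-point energy as its electronic reaction energy plus 6.1 kcal/mol, give or take 0.5 kcal/mol, as far as that range reaches from the median; the margins told here describe the correction's spread, not the reaction energy's accuracy. Worked on this step, the rule by the count of molecules gives -58.5 kcal/mol; computed: -56.9 kcal/mol; 1.6 kcal/mol apart, outside the count's margin of 1.1 kcal/mol. The class's rule on this step: -63.0 kcal/mol plus 6.1 kcal/mol gives -56.9 kcal/mol, which is the computed value to the tenth; here the class's rule comes nearer. With the geometries unchanged, a better level, ωB97M-V/def2-TZVP, gives this step an electronic reaction energy of -71.5 kcal/mol.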